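Start with what sits on the reacting atoms, as drawn: `C[N:6]=[N+:8]=[N-:9].COB(OC)[C:5]#[CH:2]>>COB(OC)[c:5]1[n:6](C)[n:8][n:9][cH:2]1`. In the azide `C[N:6]=[N+:8]=[N-:9]`, N6 carries a methyl group, N8 is the middle nitrogen with the formal plus charge, and N9 is the end nitrogen with the formal minus charge and no group on it. In the alkyne `COB(OC)[C:5]#[CH:2]`, C5 carries a boron atom, and that boron carries two methoxy groups through their oxygens. C2, the other alkyne carbon, carries one hydrogen. As drawn, from left to right, this step is a 1,3-dipolar cycloaddition of an azide to an alkyne.

Now the bond bookkeeping, read straight off the drawing. Two new bonds appear: N6-C5 forms and N9-C2 forms. So the methyl-bearing nitrogen ends up on the boron-bearing carbon, and the bare end nitrogen ends up on the hydrogen-bearing carbon. Nothing breaks as drawn, and the product `COB(OC)[c:5]1[n:6](C)[n:8][n:9][cH:2]1` is simply the two reactants joined, with no atom lost.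

The product has a five-membered ring, and going round it gives C5, N6, N8, N9, C2 and back to C5. The azide supplies three of those ring atoms and the alkyne supplies two.

Three drawn bonds are also redrawn. C5-C2 is the triple bond of the alkyne on the left and a ring bond on the right. N6-N8 and N8-N9 are double bonds of the azide on the left and ring bonds on the right. The formal charges on N8 and N9 are gone in the product, which is drawn neutral.

The groups all stay where they started. The methyl group is still on N6, now a ring nitrogen. The boron with its two methoxy groups is still on C5, now a ring carbon. That puts the methyl-bearing and boron-bearing atoms side by side in the ring. The hydrogen stays on C2, which is bonded to N9 on one side and C5 on the other. N8 and N9 carry no group at all.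

Questions for the path: how far have N6-C5 and N9-C2 come at the saddle point, and where does that put this step among the others of its class?

At B3LYP-D3(BJ)/def2-SVP in the gas phase: electronic energies, counted from the complex of the two partners; a bond's progress is the share made of its change in Wiberg bond order between the path's two ends. The step has a barrier of 18.3 kcal/mol and a reaction energy of -66.6 kcal/mol. At the saddle point N6-C5 measures 2.30 Å (bond order 0.24) and N9-C2 measures 2.00 Å (bond order 0.40). 24%: so far, on the mean, the two forming bonds have come at the saddle point; over 145 steps of the class, computed alike, the median is 22%, and the middle eight tenths run from 21% to 24%: this step lies at the upper edge of that span, within a point of its end. Cut in two at their median reaction energy, -66.6 kcal/mol, these steps stand so: the more downhill half has its saddle points at a median of 21%, the other half at 22%: within a point of each other: in this class the two halves do not part; this step is of the more downhill half. Three classes computed alike, in the order of their median reaction energies, each with that median and with the median of how far the bonds have come at its saddle points: this step's own class, 145 steps: -66.6 kcal/mol, 22%; 54 steps of the kind a ring closure of an alpha-diazoimine to a 1,2,3-triazole: -22.4 kcal/mol, 20%; 34 steps of the kind a [2+2] cycloreversion of a beta-lactam to an alkene and an isocyanate: +13.8 kcal/mol, 66%. On a next step of this step's class allow for 2 points to either side of the class's median: eight of ten or more of its steps lie within that.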